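Which bonds have to be made and broken in `CC[C:7]1=[CH:2][CH:3]=[CH:1][S:6][C:4]1(C)C>>CC[C:7](/[CH:2]=[CH:3]\[CH:1]=[S:6])=[C:4](C)C`, and what barrier does the calculation give for this step?

Let us take it slowly. One bond has to break, S6-C4, and the atom pairs that end up doubly bonded are joined already in the ring. The step drawn here, read from left to right, is a six-electron ring opening of a 2H-thiopyran, in which the bond from sulfur to the saturated ring carbon breaks, to an open-chain thiocarbonyl compound with a cis middle double bond.

Start with the reactant, a ring of six atoms: S6, C1, C3, C2, C7 and C4 in turn. It holds two double bonds, one between C7 and C2 and one between C3 and C1. Sulfur S6 has single bonds to C1 and C4. C4 is the saturated ring carbon and carries two methyl groups. C7, bonded to it, carries an ethyl group, and C1, C2 and C3 carry one hydrogen each.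

Once S6-C4 breaks, the ring is open. C7-C2 and C3-C1 drop to single bonds. S6-C1 rises to a double bond, which leaves sulfur at the end of the chain, bonded to C1 alone. C2-C3 rises to a double bond, and C4-C7 rises to a double bond, which places the two methyl groups on a new alkene end.

Geometries from B3LYP-D3(BJ)/def2-SVP; on them electronic energies in the gas phase, barriers from the reactant at its lowest located minimum. This step's barrier is 23.5 kcal/mol at B3LYP-D3(BJ)/def2-SVP and 32.0 kcal/mol at ωB97M-V/def2-TZVP: it moves by +8.5 kcal/mol. In its class the 290 steps computed alike have a median move of +8.0 kcal/mol; the middle eight tenths reach from +7.2 kcal/mol to +8.5 kcal/mol: this step lies at the upper edge of that span. What carries over to a next step computed alike is the barrier at B3LYP-D3(BJ)/def2-SVP plus the class's median, with an allowance of 0.8 kcal/mol, as an estimate of the barrier at ωB97M-V/def2-TZVP: no fewer than eight of ten counted steps lay within the allowance. If nothing is added, this step's barrier at B3LYP-D3(BJ)/def2-SVP is 8.5 kcal/mol off the one at ωB97M-V/def2-TZVP; the sum with the median is 31.5 kcal/mol, 0.5 kcal/mol the distance left: within the allowance. This step belongs to the 290 steps counted.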